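Which bonds change in the step `CC(=O)[C:9](/[CH:8]=[CH:5]\[CH:1]=[CH:4]\C)=[C:6]=O>>CC(=O)[C:9]1=[CH:8][CH:5]=[CH:1][C@@H:4](C)[C:6]1=O`, and what barrier belongs to it? In the reactant, C9 carries an acetyl group and is joined by a double bond to C6, the ketene carbon, which bears the ketene oxygen; C4, the terminal carbon of the chain on C9, carries a methyl group and one hydrogen. Along that chain, C8-C5 and C1-C4 are double bonds, with C5-C1 as the single bond between them.

The step drawn here, read from left to right, is a six-electron ring closure of a dienylketene to a cyclohexa-2,4-dienone.

C6-C4 forms, joining the ketene carbon to the methyl-bearing end of the chain. C6-C9 drops to a single bond, and C8-C5 and C1-C4 each drop to a single bond in the same step. C9-C8 and C5-C1 each rise to a double bond. The product has a new six-membered carbocycle of C9, C8, C5, C1, C4 and C6, in which C6 is a ketone carbon and C4 is a stereocentre bearing methyl, hydrogen, C1 and C6.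

The geometries come from B3LYP-D3(BJ)/def2-SVP; the barriers, electronic energies in the gas phase, count from the reactant at its lowest located minimum. At B3LYP-D3(BJ)/def2-SVP this step's barrier is 8.3 kcal/mol, at ωB97M-V/def2-TZVP 11.3 kcal/mol: a move by +3.0 kcal/mol. That move has a median of +2.8 kcal/mol in its class (115 steps computed alike) and runs from +2.0 kcal/mol to +3.5 kcal/mol in eight of ten: this step lies inside that span. The barrier at ωB97M-V/def2-TZVP of a next step computed alike is estimated by its barrier at B3LYP-D3(BJ)/def2-SVP with the class's median added, give or take 0.8 kcal/mol: of the steps counted, eight of ten or more bear that out. Left as it stands, this step's 8.3 kcal/mol at B3LYP-D3(BJ)/def2-SVP lies 3.0 kcal/mol from its barrier at ωB97M-V/def2-TZVP; adding the median gives 11.1 kcal/mol and leaves 0.2 kcal/mol: within the allowance. This step is itself among the 115 steps counted.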